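The reaction as drawn: `C=[C:7]([C:3](C)=O)/[CH:2]=[CH:6]\O>>C=[C:7]=[CH:2][C@@H:6](O)[C:3](C)=O`.

The forecaster thought of an acetyl group on the move within one molecule. In the reactant the acetyl carbon C3 sits on C7. C7 also carries the methylene end and is joined through C2 to C6, which bears the hydroxyl group. In the product C3 sits on C6, the hydroxyl group is still on C6, and the methylene end, C7 and C2 make up an allene. C3-C6 forms and C3-C7 breaks, while C7-C2 rises to a double bond and C6-C2 drops to a single bond.

What kind of path could join these two structures? The forecaster pictured a concerted migration through a cyclic transition state of four atoms: C3, C7, C2 and C6.

What would steer that migration? The forecaster mistakenly reasoned that the hydroxyl group would make C6 nucleophilic, though the nucleophilic carbon of this enol is C2. It reasoned that the carbonyl oxygen would make C3 electrophilic. On that mistaken view of C6, the shift should have polar character, with C6 adding to C3 in what the forecaster took to be somewhat like an enol's attack on a carbonyl. Electron density released into C7-C2 should develop the allene as C3-C7 loosens.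

How high should the barrier be? The forecaster argued that this polar help would bring it under the barrier of a purely pericyclic shift of an alkyl group. The four-centred arrangement and the cumulated double bond should push the other way. The forecaster judged the height from this balance of help and cost.

What should the transition state look like? The forecaster expected two nearly balanced partial bonds. It expected the forming C3-C6 contact to be a little longer than the breaking C3-C7 bond. With such a balance the transition state should sit centrally between reactant and product.

Now the calculation, and first the height of the barrier. Barriers are counted from the minimum at the reactant end of the path; unless something else is named they are given in electronic energy, in the gas phase, at M06-2X/def2-TZVP//B3LYP-D3(BJ)/def2-SVP. For the migration of the acetyl group the calculation gives a barrier of 94.0 kcal/mol in electronic energy above the minimum at the reactant end of the path at M06-2X/def2-TZVP//B3LYP-D3(BJ)/def2-SVP in the gas phase. The blind forecast of 32.0 kcal/mol for the barrier in electronic energy above the minimum at the reactant end of the path at M06-2X/def2-TZVP//B3LYP-D3(BJ)/def2-SVP in the gas phase lies 62.0 kcal/mol under the calculated value.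

What separates the two ends of the reaction? Product and reactant are related by a reaction energy of 20.1 kcal/mol in electronic energy between the minima at the two ends of the path at M06-2X/def2-TZVP//B3LYP-D3(BJ)/def2-SVP in the gas phase.

How long are the two partial bonds? For the new bond, the path ends with C3-C6 at 1.54 Å at the product end of the path and the optimised saddle point has C3-C6 at 2.07 Å at the transition state. The forecast of 2.10 Å for C3-C6 is 0.03 Å longer than the calculated value and counts as a hit.

For the bond on C7, the path begins with C3-C7 at 1.50 Å at the reactant end of the path and the saddle point has C3-C7 at 1.83 Å at the transition state. Concerning this bond, the forecast of 2.00 Å for C3-C7 is 0.17 Å longer than the calculated value. C3-C7 at the transition state, 1.83 Å, is shorter than C3-C6, 2.07 Å.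

One question remains, the place of the saddle point on the path. By bond order is meant the Wiberg bond order in the IAO basis, by charge the IAO charge, at B3LYP-D3(BJ)/def2-SVP. For the two bonds of the moving group, the saddle point holds a C3-C6 bond order of 0.43 at the transition state beside a C3-C7 bond order of 0.55. In the carbon chain it holds a C7-C2 bond order of 1.70 and a C6-C2 bond order of 1.13. C3-C6 has covered 46% of the way to its product bond order, and C3-C7 has covered 47% of the way to its product bond order. The two forming and breaking bonds have made 47% of their change in bond order on average. Along the path the bonds change in one stage. On the position along the path, the blind forecast that the transition state would be central holds: the saddle point is central.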